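`[CH:2]#[N+:1][S-:9].C1C[CH:4]=[CH:6]C1`

Two bonds have to be made here: C2-C4 and S9-C6. Nothing breaks outright as drawn. In the same step C4-C6 drops to a single bond, and C2-N1, drawn triple in `[CH:2]#[N+:1][S-:9]`, is drawn double in `[CH:2]1=[N:1][S:9][C@@H:6]2CCC[C@H:4]12`. In `[CH:2]#[N+:1][S-:9]`, N1 carries C2 and S9, with a formal positive charge on N1 and a formal negative charge on S9. In the ring `[CH:6]1=[CH:4]CCC1`, C4 and C6 are the doubly bonded carbons. The product holds a new five-membered ring of C2, N1, S9, C6 and C4, fused to the carbon ring.

A barrier for this step is a barrier at some level, so what has to be known? The saddle point and the minima on both sides were optimised at B3LYP-D3(BJ)/def2-SVP, and every other level is a single point on those structures. How high is the barrier at the level of the geometry? What do the other levels give? How far apart do the numbers lie?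

The level is B3LYP-D3(BJ)/def2-SVP in the gas phase and the energies are given in electronic energy, unless something else is named; a barrier is counted from the separated molecules. For the level of the geometry, the calculation finds a barrier in electronic energy above the separated molecules at B3LYP-D3(BJ)/def2-SVP in the gas phase that comes to 3.2 kcal/mol. A sceptic asks for a second number, and the next single point supplies a barrier in electronic energy above the separated molecules at B3LYP-D3(BJ)/6-31G(d)//B3LYP-D3(BJ)/def2-SVP in the gas phase that comes to 2.8 kcal/mol. The remaining single point supplies a barrier in electronic energy above the separated molecules at B3LYP-D3(BJ)/def2-TZVP//B3LYP-D3(BJ)/def2-SVP in the gas phase that comes to 5.5 kcal/mol.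

What of the two ends of the step? At the level of the geometry, the computed value is a reaction energy of -49.1 kcal/mol in electronic energy between the separate, relaxed molecules of the two sides at B3LYP-D3(BJ)/def2-SVP in the gas phase. The next single point brings a reaction energy of -51.3 kcal/mol in electronic energy between the separate, relaxed molecules of the two sides at B3LYP-D3(BJ)/6-31G(d)//B3LYP-D3(BJ)/def2-SVP in the gas phase. The remaining one brings a reaction energy of -46.4 kcal/mol in electronic energy between the separate, relaxed molecules of the two sides at B3LYP-D3(BJ)/def2-TZVP//B3LYP-D3(BJ)/def2-SVP in the gas phase.

How large is each shift of the barrier, measured against the level of the geometry? In electronic energy in the gas phase, the change from B3LYP-D3(BJ)/def2-SVP to B3LYP-D3(BJ)/6-31G(d)//B3LYP-D3(BJ)/def2-SVP moves the barrier, counted from the separated molecules, by 0.4 kcal/mol, which counts as about the same. For the remaining level, in electronic energy in the gas phase, the change from B3LYP-D3(BJ)/def2-SVP to B3LYP-D3(BJ)/def2-TZVP//B3LYP-D3(BJ)/def2-SVP raises the barrier, counted from the separated molecules, by 2.3 kcal/mol.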